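`CS(=O)(=O)[C:1]([CH:2]=[CH2:5])=[CH2:7].FC[CH:6]=[O:8]`

The group on C1 is the single change: methylsulfonyl in one member, bromo in the other. The methylsulfonyl member is drawn as `CS(=O)(=O)[C:1]([CH:2]=[CH2:5])=[CH2:7].FC[CH:6]=[O:8]>>CS(=O)(=O)[C:1]1=[CH:2][CH2:5][C@H:6](CF)[O:8][CH2:7]1`, and the bromo member starts from `Br[C:1]([CH:2]=[CH2:5])=[CH2:7]` with the same second molecule, `FC[CH:6]=[O:8]`. Two bonds form, C5-C6 and C7-O8, and a ring of six atoms closes through O8. C2-C1 rises to a double bond and C1-C7, C2-C5 and C6-O8 drop to single bonds. C1 itself stands on neither new bond. It is bonded to C7, an atom that gains a bond, and to C2, which in turn is bonded to C5, the other carbon that gains one.

A careful reader needs three things before saying anything about this group. What happens to the barrier? What happens to each new bond at the transition state? Where does the step end?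

Energies need a convention: unless the sentence names something else, read every energy as electronic energy at ωB97M-V/def2-TZVP on geometries from B3LYP-D3(BJ)/def2-SVP in the gas phase and every barrier as measured from the separated molecules. In the calculation, going from the bromo member to the methylsulfonyl member lowers the barrier in electronic energy above the separated molecules at ωB97M-V/def2-TZVP//B3LYP-D3(BJ)/def2-SVP in the gas phase by 4.6 kcal/mol, from 23.3 kcal/mol to 18.7 kcal/mol. Two barrier heights leave the structures at the saddle points open.

C7 is the atom bonded to C1. How long is C7-O8 in each member? In the optimised structures, C7-O8 at the transition state of the bromo member, 2.04 Å, is longer than that bond at the transition state of the methylsulfonyl member, 1.95 Å. The other new bond has to be checked as well. For this one, C5-C6 at the transition state of the methylsulfonyl member, 2.09 Å, is longer than that bond at the transition state of the bromo member, 2.03 Å.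

Lengths alone leave open how far each bond has changed, and that calls for a second measure. Here bond orders are Wiberg bond orders in the IAO basis, at B3LYP-D3(BJ)/def2-SVP. How do the two members compare on that measure? The two members are about the same in the share of its change in bond order that C5-C6 has made and the share of its change in bond order that C7-O8 has made, all at the transition state. Inside the methylsulfonyl member, C5-C6 and C7-O8 are about equally far along at the transition state of the methylsulfonyl member. Where on the path do the saddle points stand? In the calculation, the transition state is central in both members.

Where does each step end? For the computed products, the reaction energy in electronic energy between the separate, relaxed molecules of the two sides at ωB97M-V/def2-TZVP//B3LYP-D3(BJ)/def2-SVP in the gas phase for the bromo member, -30.9 kcal/mol, is higher than that for the methylsulfonyl member, -32.7 kcal/mol.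

The geometries' own level offers a second reading of the barrier, and there the barrier in electronic energy above the separated molecules at B3LYP-D3(BJ)/def2-SVP in the gas phase for the bromo member, 17.0 kcal/mol, is higher than that for the methylsulfonyl member, 12.1 kcal/mol.

Among the distances at the transition state, what goes with the barrier in this pair?

In this pair the lower barrier in electronic energy above the separated molecules at ωB97M-V/def2-TZVP//B3LYP-D3(BJ)/def2-SVP in the gas phase goes with the shorter C7-O8 distance at the transition state.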